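The forecaster's first thought on seeing the structures went to the alkene of the substrate: `n1c(c(C(c2ccc(C)cc2)=O)sc1NC[CH:8]=[CH2:9])N.c1cc(F)ccc1[C:6]#[N+:7][O-:2]>>Fc1ccc([C:6]2[CH2:9][C@@H:8]([O:2][N:7]=2)CNc2nc(N)c(C(c3ccc(C)cc3)=O)s2)cc1`. As drawn, the step is a cycloaddition of a nitrile oxide to a terminal alkene. The forecaster was given the structures, the bonds that change, the method and what was asked, but no number.

What can be read from the drawing? C9-C6 forms and C8-O2 forms. C9 is the terminal carbon of the alkene, and C8 carries the methylene group that joins it to the amino nitrogen on the thiazole. The drawing cannot say how hard this step is, so what has to be known next is what the barrier depends on.

The forecaster reasoned that a methylene group would insulate the alkene from the allylic nitrogen. It thought that the thiazole and the aroyl group would be too remote to affect the electronics directly. It concluded that the intrinsic barrier should resemble that of a simple alkene with an aryl nitrile oxide. Is that all one has to ask? The forecaster reasoned that the amino hydrogens and the aromatic surface of the substrate could hold the dipole in a stabilised contact before reaction. It judged that only part of that contact should persist at the saddle point, because the dipole would have to sit over the alkene. The forecaster concluded that the barrier should stand above that of the simple case.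

And what of the geometry at the saddle point? The forecaster expected C9-C6 to be the shorter of the two contacts, because C9 would be unhindered and the orbital overlap at C6 strong. It expected the contact from O2 to the more substituted C8 to be the longer one, since oxygen contacts in such transition states should run long.

The height of the climb is the question to settle now. The source of both geometries and energies is OrbMol v2, a neural network potential. The potential imitates ωB97M-V with def2-TZVPD. Geometries and energies both include a correction from a small network taught on like steps at the potential's target DFT level. The measure is gas-phase electronic energy, from the two partners' complex. The calculation arrives at a barrier of 20.9 kcal/mol. The blind forecast of 16.0 kcal/mol for the barrier ended up 4.9 kcal/mol too low. And the energy of the whole step? It carries a -41.2 kcal/mol reaction energy between the two end minima. Just one starting conformer and arrangement of the partners was followed.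

Which bonds are touched at the saddle point, and how far? Wiberg bond orders and charges come from GFN2-xTB. The alkene shows a C9-C8 bond order of 1.68 at the saddle point. The fluorophenyl nitrile oxide shows a C6-N7 bond order of 2.06, next to an N7-O2 bond order of 1.37.

What remains to ask is how close the new partners stand. The computed structure shows a C9-C6 bond order of 0.28 and a C9-C6 distance of 2.13 Å in the transition structure. The forecast of 2.22 Å for C9-C6 came out 0.09 Å too long. The finished bond has C9-C6 at 1.51 Å at the product end of the path.

What of the other new bond? The product gives C8-O2 at 1.44 Å in the path's last minimum. The saddle point shows a C8-O2 bond order of 0.19 in the transition structure and a C8-O2 distance of 2.31 Å in the transition structure. The forecast of 2.40 Å for C8-O2 lay 0.09 Å too long.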